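`O=[C:5]1[CH:7]=[CH:4]O[C@H:9]1O`

Bonds first. C9-C4 forms. C9-C5 breaks. That is the whole skeleton change, and I want it clear before any energy comes in.

I start from `O=[C:5]1[CH:7]=[CH:4]O[C@H:9]1O`. It is a five-membered ring. C5 is the carbonyl carbon. It is bonded to C7 on one side and to C9 on the other. C7 is doubly bonded to C4. C4 carries the ring oxygen, and that oxygen leads on to C9, which bears the hydroxyl group.

Now I move C9. It lets go of C5 and attaches to C4. C4, the oxygen and C9 then make a three-membered ring. C4-C7 drops to a single bond. C5-C7 rises to a double bond. C5 keeps its oxygen, so it ends with two double bonds, outside the small ring. I arrive at `O=[C:5]=[CH:7][C@@H:4]1O[C@H:9]1O`.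

Which atoms take part at the saddle point? C9, C5, C7 and C4. There the reacting atoms form a ring of four atoms.

The saddle point and both minima were optimised at B3LYP-D3(BJ)/def2-SVP. Every other level is a single point on those structures.

How high is the barrier? How does its value differ between these levels? What does the step cost between its two end minima?

The convention comes next: barriers are counted from the minimum at the reactant end of the path; unless something else is named they are given in electronic energy, in the gas phase, at B3LYP-D3(BJ)/def2-SVP.

On to the climb: with the saddle point and the minima on both sides kept as optimised at B3LYP-D3(BJ)/def2-SVP, the barrier in electronic energy above the minimum at the reactant end of the path in the gas phase comes to 83.8 kcal/mol at B3LYP-D3(BJ)/def2-SVP, 83.5 kcal/mol at B3LYP/def2-SVP and 83.8 kcal/mol at ωB97M-V/def2-TZVP.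

Next, the two ends of the path. At the geometry's own level I find a reaction energy of 30.7 kcal/mol in electronic energy between the minima at the two ends of the path at B3LYP-D3(BJ)/def2-SVP in the gas phase. With the dispersion term left off comes a reaction energy of 29.8 kcal/mol in electronic energy between the minima at the two ends of the path at B3LYP/def2-SVP//B3LYP-D3(BJ)/def2-SVP in the gas phase. The third level gives a reaction energy of 28.3 kcal/mol in electronic energy between the minima at the two ends of the path at ωB97M-V/def2-TZVP//B3LYP-D3(BJ)/def2-SVP in the gas phase.

Finally the shifts of the barrier, in the same order. Going from B3LYP-D3(BJ)/def2-SVP to B3LYP/def2-SVP//B3LYP-D3(BJ)/def2-SVP, in electronic energy in the gas phase, moves the barrier, counted from the minimum at the reactant end of the path, by 0.3 kcal/mol, which counts as about the same. Going from B3LYP-D3(BJ)/def2-SVP to ωB97M-V/def2-TZVP//B3LYP-D3(BJ)/def2-SVP, in electronic energy in the gas phase, moves the barrier, counted from the minimum at the reactant end of the path, by 0.0 kcal/mol, which counts as about the same.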